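In `C[SiH:3](C)[C@H:6]1[CH:1]=[CH:5][CH:4]=[C:2]1C=O>>C[SiH:3](C)[C@@H:1]1[CH:6]=[C:2](C=O)[CH:4]=[CH:5]1` the bond to make is Si3-C1 and the bond to break is Si3-C6. As drawn, from left to right, this step is a [1,5]-sigmatropic shift of a silyl group around a cyclopentadiene ring.

Take the left side, `C[SiH:3](C)[C@H:6]1[CH:1]=[CH:5][CH:4]=[C:2]1C=O`, atom by atom. The five-membered carbon ring runs C6, C1, C5, C4, C2 and back to C6. C6 is the one saturated ring carbon: it holds one hydrogen and the silyl group, whose silicon, Si3, carries two methyl groups and one hydrogen. The ring neighbours of C6 are C1 and C2. The ring double bonds are drawn between C1 and C5 and between C4 and C2. C1, C5 and C4 each carry one hydrogen. C2 carries no hydrogen; it holds the formyl group instead. So on the left the silyl group and the formyl group stand on neighbouring ring atoms, C6 and C2. C1, the carbon that receives the silicon, is the other neighbour of C6, and it bears just its hydrogen.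

Now the right side, `C[SiH:3](C)[C@H:1]1[CH:5]=[CH:4][C:2](C=O)=[CH:6]1`. The silicon stands on C1, and C1 is now the saturated ring carbon, with one hydrogen and the same silyl group. The ring neighbours of C1 are C5 and C6. The formyl group has stayed on C2, and C2 keeps its ring bonds to C4 and C6. C6 lies between C1 and C2, so on the right one ring carbon separates the carbon holding the silyl group from the carbon holding the formyl group.

The ring double bonds have to be rebuilt in the same step. C6-C2 rises to a double bond and C5-C4 rises to a double bond. C1-C5 drops to a single bond and C4-C2 drops to a single bond. The bookkeeping is short: one bond forms, one bond breaks, and four ring bonds change their order. The two methyl groups, the hydrogen on silicon and the formyl group come through as drawn, with their bonds untouched. Reactant and product are isomers, and neither carries a formal charge. Each side is drawn with one stereocentre, C6 on the left and C1 on the right.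

Energies are electronic, at B3LYP-D3(BJ)/def2-SVP in the gas phase, counted from the minimum at the reactant end of the path; how far a bond has come means the share made of its change in Wiberg bond order between the path's two ends. The step has a barrier of 15.1 kcal/mol and a reaction energy of +4.1 kcal/mol. At the saddle point Si3-C1 measures 2.22 Å (bond order 0.38) and Si3-C6 measures 2.21 Å (bond order 0.38). The 152 steps of its class, computed alike, have a median of 51% for how far the two forming and breaking bonds have come at the saddle point, and eight of ten lie between 49% and 54%; here it is 50% on the mean: this step lies at the lower edge of that span, within a point of its end. These steps split at their median reaction energy, +1.4 kcal/mol: the half with the lower reaction energies has its saddle points at a median of 50%, the other half at 52%: in this class the bonds have come less far at the saddle points of the steps with the lower reaction energies; this step is of the half with the higher reaction energies. From class to class: of the 87 classes computed alike, the third whose median reaction energies are the most downhill (-107.9 kcal/mol to -31.5 kcal/mol) has its classes' saddle points at a median of 27%, the middle third 39%, the third at the uphill end (-9.5 kcal/mol to +39.7 kcal/mol) 51%; this step's class, at +1.4 kcal/mol, is of the last third; for related steps textbooks know this direction, the more downhill the earlier the saddle point, as the Hammond postulate. Eight of ten or more of the steps of this step's class keep within 3 points of its median; allow for as much on a next step of the class; less far the lower that next step's reaction energy.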